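Student: In `[CH:8]#[C:6][C@H:4](C=O)[CH2:2][OH:3]`, which bonds change when it gives `C=C=CC=O` and `C=O`, and how high is the barrier?

Tutor: Look at the ring of six reacting atoms: H3, O3, C2, C4, C6 and C8. In the labelled reaction `O=C[C@@H:4]([C:6]#[CH:8])[CH2:2][OH:3]>>O=C[CH:4]=[C:6]=[CH2:8].[O:3]=[CH2:2]`, the hydroxyl hydrogen H3 sits on O3, O3 on the methylene carbon C2, and C2 on C4. C4 carries the aldehyde group and the alkyne carbon C6, which is triply bonded to the terminal carbon C8. Closing the ring takes one contact that the reactant lacks, between C8 and H3.

Now read off the changes. C8-H3 forms. O3-H3 breaks, and C2-C4 breaks. Around the ring the remaining three bonds adjust: O3-C2 rises to a double bond, C4-C6 rises to a double bond, and C6-C8 drops to a double bond. The products are formaldehyde and an allene that keeps the aldehyde group on C4.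

The drawing leaves several things open. How long are the three forming and breaking bonds at the saddle point? Has the hydrogen left oxygen to the same degree as it has reached carbon? Does the saddle point look like either side?

The energies at B97-D3/def2-mSVP are electronic energies in the gas phase, each side as the set optimised it, the molecules of a side together as one complex: the energies and the saddle point come from the data set of Grambow, Pattanaik and Green, which checked that the motion of the imaginary mode fits the bonds that change and reports no path followed down from the saddle point. Ours, at B3LYP-D3(BJ)/def2-SVP on the set's geometries, are the bond orders (Wiberg, IAO basis), the IAO charges and any energy named at that level.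

For comparison, the optimised reactant has O3-H3 measuring 0.98 Å in the reactant and C2-C4 measuring 1.56 Å. The saddle point shows lengths of 1.40 Å for C8-H3 and 1.20 Å for O3-H3 and 2.14 Å for C2-C4 at the transition state. The hydrogen sits between its two partners, and the bond orders tell how it is shared: the analysis finds a bond order of 0.47 for O3-H3 and a bond order of 0.37 for C8-H3. On the two bonds to hydrogen: O3-H3 and C8-H3 are about equally far along at the transition state. For the carbon-carbon bond, C2-C4 has made 57% of its change in bond order at the transition state. Over the whole set, the three forming and breaking bonds have made 47% of their change in bond order on average, and this is a central transition state.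

Does the hydrogen change its charge between the two pictures? The analysis assigns a charge of 0.34 e on H3 in the reactant and a charge of 0.28 e on H3 at the transition state.

Now the energies. The calculation gives a 27.3 kcal/mol barrier above the reactant. How do the two sides compare? The comparison yields a reaction energy that comes to -0.7 kcal/mol. For the way back, the computed value is a 28.0 kcal/mol reverse barrier above the products' complex.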